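We begin with the bonds that have to change. In `C[C:5](=[O:4])[C@H:2](c1ccoc1)[SiH3:6]>>C/[C:5]([O:4][SiH3:6])=[CH:2]\c1ccoc1`, Si6-O4 forms and Si6-C2 breaks. C2-C5 rises to a double bond, and C5-O4 drops to a single bond. On the left, C2 carries the silyl group, a hydrogen and the five-membered oxygen ring, and C5 carries a methyl group and O4. On the right, the silyl group is bonded to O4, and C2 keeps the ring.

As drawn, from left to right, this step is a 1,3-shift of a silyl group from carbon to oxygen.

How high does the saddle point between these two structures stand? And once we have a figure, what exactly is it a figure of: which kind of energy, counted from where? We need a convention before any number goes on the board. What follows is electronic energy at ωB97M-V/def2-TZVP on geometries from B3LYP-D3(BJ)/def2-SVP in the gas phase wherever nothing else is named, with each barrier counted from the reactant at its lowest located minimum. Our first entry on the board is a barrier in electronic energy above the reactant at its lowest located minimum at ωB97M-V/def2-TZVP//B3LYP-D3(BJ)/def2-SVP in the gas phase that comes to 24.1 kcal/mol.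

Now let us walk through the kinds of energy, one at a time, starting from that bare electronic energy. Zero-point energy comes in first, and the board now carries a barrier in electronic energy with zero-point energy above the reactant at its lowest located minimum at ωB97M-V/def2-TZVP//B3LYP-D3(BJ)/def2-SVP in the gas phase that comes to 23.6 kcal/mol. Enthalpy is the next entry, with a barrier in enthalpy above the reactant at its lowest located minimum at ωB97M-V/def2-TZVP//B3LYP-D3(BJ)/def2-SVP in the gas phase that comes to 23.1 kcal/mol. Then comes free energy, and we write down a barrier in free energy (harmonic, 1 atm) above the reactant at its lowest located minimum at ωB97M-V/def2-TZVP//B3LYP-D3(BJ)/def2-SVP in the gas phase that comes to 24.7 kcal/mol. We can make that same move on the geometry level as well. Going from electronic energy to free energy (harmonic, 1 atm) at B3LYP-D3(BJ)/def2-SVP in the gas phase moves the barrier, counted from the reactant at its lowest located minimum, by 0.6 kcal/mol, which counts as about the same.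

The treatment of low modes after Grimme gives each vibration an entropy between that of a harmonic oscillator and that of a free rotor, closer to the rotor the softer the vibration, and it leaves zero-point energy and enthalpy harmonic. With this treatment we write down a barrier in free energy (low modes after Grimme, 1 atm) above the reactant at its lowest located minimum at ωB97M-V/def2-TZVP//B3LYP-D3(BJ)/def2-SVP in the gas phase that comes to 24.2 kcal/mol.

The last thing to change is the standard state. For the harmonic treatment we have a barrier in free energy (harmonic, 1 M) above the reactant at its lowest located minimum at ωB97M-V/def2-TZVP//B3LYP-D3(BJ)/def2-SVP in the gas phase that comes to 24.7 kcal/mol. For the low modes after Grimme we have a barrier in free energy (low modes after Grimme, 1 M) above the reactant at its lowest located minimum at ωB97M-V/def2-TZVP//B3LYP-D3(BJ)/def2-SVP in the gas phase that comes to 24.2 kcal/mol.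

Now the starting point of the count. We are looking at one molecule, with no partner to separate from, so the question of a complex stays off the board. Every entry so far counts from the reactant at its lowest located minimum. The minimum at the reactant end of the path is a starting point of its own. From there the board carries a barrier in electronic energy above the minimum at the reactant end of the path at ωB97M-V/def2-TZVP//B3LYP-D3(BJ)/def2-SVP in the gas phase that comes to 24.0 kcal/mol.

Where does the step lead, then? The step has a reaction energy of -8.4 kcal/mol in electronic energy between the minima at the two ends of the path at B3LYP-D3(BJ)/def2-SVP in the gas phase. It also has a reaction energy of -9.7 kcal/mol in electronic energy between the minima at the two ends of the path at ωB97M-V/def2-TZVP//B3LYP-D3(BJ)/def2-SVP in the gas phase.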